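On seeing the two structures, the forecaster thought of the cyano group on the carbon end of the three-atom unit and expected that carbon to be hungry for electrons. It reasoned that the other molecule would be polarised along its double bond, with the dimethylamino group expected to push electron density toward the carbon that bears the acetyl group. The forecaster concluded that the electronic pairing of the two molecules should be good. On the barrier, the forecaster argued that this pairing and a small, linear three-atom unit should make the climb from the complex an easy one. On the geometry, it expected the new carbon-carbon contact to stand at an ordinary forming-bond distance at the saddle point, while the carbon-oxygen contact should still be long. The forecaster reasoned that the amino-bearing carbon would keep much of its double-bond character and that the dimethylamino group would steady any positive charge growing there. With one bond partly made and the other scarcely started, the forecaster pictured a saddle point that should come early on the path.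

Now the structures themselves. The whole reaction is `N#C[C:3]#[N+:5][O-:2].CC(=O)/[CH:8]=[CH:6]/N(C)C>>CC(=O)[C@H:8]1[C:3](C#N)=[N:5][O:2][C@@H:6]1N(C)C`. To fix the names, partner A is `N#C[C:3]#[N+:5][O-:2]`, which bears O2, C3 and N5, and partner B is `CC(=O)/[CH:8]=[CH:6]/N(C)C`, which bears C6 and C8. As drawn, C3-C8 forms and O2-C6 forms, so a five-membered ring with one nitrogen and one oxygen closes in the product. That ring carries the cyano group on C3, the acetyl group on C8 and the dimethylamino group on C6. The reacting atoms form a ring of five atoms at the transition state, and the acetyl carbonyl group there is s-cis to the reacting C8-C6 double bond.

Geometry comes before energy. For the carbon-carbon contact the optimised saddle point has C3-C8 at 2.22 Å at the transition state, against C3-C8 at 1.52 Å at the product end of the path. The blind forecast of 2.10 Å for C3-C8 at the transition state was 0.12 Å too short, which counts as a hit. The oxygen end is the next thing to look at. There the calculation finds O2-C6 at 2.68 Å, and the finished bond shows O2-C6 at 1.51 Å at the product end of the path. On that distance, the blind forecast of 2.65 Å for O2-C6 at the transition state was 0.03 Å too short, which counts as a hit.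

Distances say where the atoms are; bond orders say how much bonding there is. A word on definitions: by bond order is meant the Wiberg bond order in the IAO basis, by charge the IAO charge, at B3LYP-D3(BJ)/def2-SVP. Between the two new bonds, the bond order of O2-C6 at the transition state, 0.10, is smaller than that of C3-C8, 0.28. In terms of progress, C3-C8 has made 29% of its change in bond order at the transition state, and O2-C6 has made 12% of its change in bond order. The bonds that were there from the start come next: the alkene shows a C8-C6 bond order of 1.40, and the three-atom unit shows a C3-N5 bond order of 1.97. Electrons have moved between the molecules as well, for partner B has given up 0.24 e of charge at the transition state. The orbital energies belong beside that number: the gap from the HOMO of partner A to the LUMO of partner B at B3LYP-D3(BJ)/def2-SVP, 7.9 eV, is larger than the gap from the HOMO of partner B to the LUMO of partner A at B3LYP-D3(BJ)/def2-SVP, 3.4 eV. Averaging over the two new bonds, on average the two forming bonds stand at 20% of their change in bond order at the transition state. As to where the saddle point lies on the path, the blind forecast that the transition state would be early holds: the saddle point is early.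

That leaves the height of the climb, and first the convention: barriers are counted from the complex of the two partners; unless something else is named they are given in free energy (low modes after Grimme, 1 M), in the gas phase, at ωB97M-V/def2-TZVP//B3LYP-D3(BJ)/def2-SVP. It helps to see what each molecule pays to reach its shape at the saddle point. Here the electronic distortion energy of partner B at B3LYP-D3(BJ)/def2-SVP in the gas phase, 3.5 kcal/mol, is smaller than that of partner A, 18.8 kcal/mol. On the product side the ring closure comes with a reaction energy of -33.5 kcal/mol in free energy (low modes after Grimme, 1 M) between the minima at the two ends of the path at ωB97M-V/def2-TZVP//B3LYP-D3(BJ)/def2-SVP in the gas phase. The functionals differ among themselves; one of them gives a barrier of 13.1 kcal/mol in free energy (low modes after Grimme, 1 M) above the complex of the two partners at B3LYP-D3(BJ)/def2-SVP in the gas phase. Another gives a barrier of 16.1 kcal/mol in free energy (low modes after Grimme, 1 M) above the complex of the two partners at ωB97X-D/def2-TZVP//B3LYP-D3(BJ)/def2-SVP in the gas phase. The reference value of this account is a barrier of 15.6 kcal/mol in free energy (low modes after Grimme, 1 M) above the complex of the two partners at ωB97M-V/def2-TZVP//B3LYP-D3(BJ)/def2-SVP in the gas phase. The blind forecast of 13.0 kcal/mol for the barrier in free energy (low modes after Grimme, 1 M) above the complex of the two partners at ωB97M-V/def2-TZVP//B3LYP-D3(BJ)/def2-SVP in the gas phase was 2.6 kcal/mol too low.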